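How high is the barrier of this step, and how far does that number differ from one level of theory to the next?

Good question, and we can take it slowly, starting with the drawing: `CC(C)/[CH:1]=[S+:7]/[O-:4].c1csc([CH:3]=[CH2:9])n1>>CC(C)[C@H:1]1[S:7][O:4][CH2:9][C@@H:3]1c1nccs1`. C1 carries an isopropyl group and one hydrogen, and it is double-bonded to S7, which bears the positive formal charge. O4 sits on S7 and bears the negative one. In the other molecule, C3 carries the thiazole ring, attached through the ring carbon between sulfur and nitrogen, and C9 is a methylene end.

The step drawn here, read from left to right, is a 1,3-dipolar cycloaddition of a sulfine (a thiocarbonyl oxide) to an alkene.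

Two bonds form: C1-C3 and O4-C9. C1-S7 drops to a single bond, and C3-C9 drops to a single bond. The isopropyl group stays on C1 and the thiazole ring stays on C3.

The exo saddle point, with its ring of five reacting atoms, and the minima on both sides were optimised at B3LYP-D3(BJ)/def2-SVP in gas phase. Every other level here is a single point on those geometries. That leaves three questions for you to keep in mind. What barrier does each level give for this one saddle point? What reaction energy goes with each level? And how large is the shift of each single-point level against the level of the optimisation?

We need one convention before any energy: what follows is electronic energy at B3LYP-D3(BJ)/def2-SVP in the gas phase wherever nothing else is named, with each barrier counted from the separated molecules. Our starting point is a 5.6 kcal/mol barrier in electronic energy above the separated molecules at B3LYP-D3(BJ)/def2-SVP in the gas phase. The first single-point level brings a 17.4 kcal/mol barrier in electronic energy above the separated molecules at B3LYP/6-31G(d)//B3LYP-D3(BJ)/def2-SVP in the gas phase. The second gives a 15.7 kcal/mol barrier in electronic energy above the separated molecules at B3LYP-D3(BJ)/def2-TZVP//B3LYP-D3(BJ)/def2-SVP in the gas phase.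

Now the reaction energies, taken in the same order. The level of the optimisation gives a reaction energy of -42.3 kcal/mol in electronic energy between the separate, relaxed molecules of the two sides at B3LYP-D3(BJ)/def2-SVP in the gas phase. The first single-point level brings a reaction energy of -30.3 kcal/mol in electronic energy between the separate, relaxed molecules of the two sides at B3LYP/6-31G(d)//B3LYP-D3(BJ)/def2-SVP in the gas phase. The second yields a reaction energy of -23.9 kcal/mol in electronic energy between the separate, relaxed molecules of the two sides at B3LYP-D3(BJ)/def2-TZVP//B3LYP-D3(BJ)/def2-SVP in the gas phase.

That brings us back to the barrier and to your second question, with the shifts in the same order of levels. For the first single-point level, in electronic energy in the gas phase, the change from B3LYP-D3(BJ)/def2-SVP to B3LYP/6-31G(d)//B3LYP-D3(BJ)/def2-SVP raises the barrier, counted from the separated molecules, by 11.8 kcal/mol. For the second, in electronic energy in the gas phase, the change from B3LYP-D3(BJ)/def2-SVP to B3LYP-D3(BJ)/def2-TZVP//B3LYP-D3(BJ)/def2-SVP raises the barrier, counted from the separated molecules, by 10.0 kcal/mol.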